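We put the molecule on the board: `C1COCCN1C(=O)[CH2:7][N:3]([CH3:4])[C:5](=[O:6])[c:2]1c2c([nH][c:1]1-c1ccccc1)cccc2`. We start at the morpholine ring, whose nitrogen carries a carbonyl group, and that carbonyl leads to the methylene C7. C7 sits on N3, which also holds the methyl C4 and the carbonyl carbon C5. C5 carries O6 and reaches through C2 into an indole, where the ring carbon C1 bears a phenyl ring and the ring nitrogen keeps its hydrogen.

The motion is a turn about the bond from carbon to nitrogen of a tertiary amide. We watch C5-N3, with O6 and C2 on its carbon end and C4 and C7 on its nitrogen end. Behind energies and coordinates stands OrbMol v2, which is a neural network potential. The drawing leaves us several questions. Which group sits beside O6, and does that change? How far does C5-N3 stretch on the way? Does N3 stay flat at the top of the path, or fold into a pyramid? Does C5-O6 respond? Does C5-C2 stay still while its neighbour turns? And what does the passage cost?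

C4 and C7 trade places: C4 is on the side of O6 in the form it leaves, C7 in the form it reaches. The torsion O6-C5-N3-C4 is about -10° in the form it leaves, 57° at the saddle point and about 165° in the form it reaches. In the form it leaves the torsion O6-C5-N3-C7 is about 165°, at the saddle point -64°, in the form it reaches about -5°. At the saddle point both groups on N3 lean toward O6, one on each face of the carbonyl plane. In the form it leaves C5-N3 is 1.37 Å, at the saddle point 1.46 Å, in the form it reaches 1.37 Å. The sum of the three bond angles at N3 moves from 359° through about 330° at the saddle to 360°. At the saddle point C5-O6 stands at 1.21 Å; it is 1.22 Å in the form it leaves and 1.23 Å in the form it reaches. C5-C2 turns as well on the way. The departure from flat about C5-C2 is about 45° in the form it leaves, about 30° in the transition state and about 45° in the form it reaches.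

The potential imitates ωB97M-V in def2-TZVPD. We turn now to the energies at these three points. Gas-phase electronic energy is meant, measured from the first minimum, unless noted. We read off a 20.6 kcal/mol barrier in electronic energy. The path was followed from a single initial conformer. We also write down 19.5 kcal/mol in electronic energy for the reverse step. The step ends 1.1 kcal/mol above its start in electronic energy. Beside these numbers stands a barrier of 20.5 kcal/mol in free energy at 298 K, low modes treated after Grimme. In free energy at 298 K, end minus start is 1.1 kcal/mol. Only one of the two ways over the top was computed.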